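Student: How high is the barrier of this step, and how far does that number differ from one level of theory to another?

Tutor: The ring of atoms in which the bonds change is the place to begin, and the step as drawn lets you read it off: `Br[C:2]([CH:4]=[CH2:6])=[CH2:9].c1ccc(CC[CH:5]=[O:7])cc1>>Br[C:2]1=[CH:4][CH2:6][O:7][C@H:5](CCc2ccccc2)[CH2:9]1`. At the saddle point the reacting atoms C9, C2, C4, C6, O7 and C5 form a ring of six atoms, and its shape is exo. Now walk round those atoms with me. In `[CH2:6]=[CH:4][C:2](=[CH2:9])Br`, C2 carries the bromine and holds a double bond to C9, and a second double bond joins C4 to C6. In `[O:7]=[CH:5]CCc1ccccc1`, C5 is the aldehyde carbon and O7 its oxygen, and C5 also carries the chain that ends in the phenyl ring. Two bonds form: C9-C5 and C6-O7. The drawing then asks for more: C9-C2 drops to a single bond, C4-C6 drops to a single bond, C5-O7 drops to a single bond, and C2-C4 rises to a double bond. The bromine stays on C2, which ends up as an atom of a six-membered ring with O7 in it. As drawn, from left to right, this step is a hetero-Diels-Alder reaction of a diene with a heterodienophile.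

Next, note where the structures come from. The saddle point and the minima on both sides were optimised at B3LYP-D3(BJ)/def2-SVP, and each other level here is a single point on those same structures. How high is the barrier at the level of the structures? What does it read with the dispersion term taken off? And what does it read with another functional and another basis set?

Unless something else is named, an energy here is an electronic energy at B3LYP-D3(BJ)/def2-SVP in the gas phase and a barrier is counted from the separated molecules. For this step the calculation finds a barrier of 21.2 kcal/mol in electronic energy above the separated molecules at B3LYP-D3(BJ)/def2-SVP in the gas phase. The step as a whole comes out with a reaction energy of -29.7 kcal/mol in electronic energy between the separate, relaxed molecules of the two sides at B3LYP-D3(BJ)/def2-SVP in the gas phase.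

Take the dispersion term off and keep the basis set, and you stand at B3LYP/def2-SVP. On the same structures this single point gives a barrier of 32.5 kcal/mol in electronic energy above the separated molecules at B3LYP/def2-SVP//B3LYP-D3(BJ)/def2-SVP in the gas phase. For the whole step it gives a reaction energy of -22.1 kcal/mol in electronic energy between the separate, relaxed molecules of the two sides at B3LYP/def2-SVP//B3LYP-D3(BJ)/def2-SVP in the gas phase. At B3LYP-D3(BJ)/def2-SVP, in electronic energy, the D3(BJ) dispersion term lowers the barrier, counted from the separated molecules, by 11.3 kcal/mol.

The remaining level is ωB97M-V/def2-TZVP, with a functional and a basis set of its own. Here the saddle point stands at a barrier of 26.9 kcal/mol in electronic energy above the separated molecules at ωB97M-V/def2-TZVP//B3LYP-D3(BJ)/def2-SVP in the gas phase. The two sides of the step are then separated by a reaction energy of -30.0 kcal/mol in electronic energy between the separate, relaxed molecules of the two sides at ωB97M-V/def2-TZVP//B3LYP-D3(BJ)/def2-SVP in the gas phase. In electronic energy in the gas phase, the change from B3LYP-D3(BJ)/def2-SVP to ωB97M-V/def2-TZVP//B3LYP-D3(BJ)/def2-SVP raises the barrier, counted from the separated molecules, by 5.7 kcal/mol.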